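What does this molecule do when it closes up, and which atoms should I watch?

Start from the drawn structures, reactant on the left and product on the right, and look at what sits on the reacting atoms: `CO[C:4](=[CH2:5])/[CH:6]=[CH:2]/CCC/[CH:7]=[CH:8]/C(F)(F)F>>CO[C:4]1=[CH:6][C@@H:2]2CCC[C@@H:7]2[C@@H:8](C(F)(F)F)[CH2:5]1`.

As drawn, from left to right, this step is an intramolecular Diels-Alder reaction.

The reactant, `[CH2:5]=[C:4](/[CH:6]=[CH:2]/CCC/[CH:7]=[CH:8]/C(F)(F)F)OC`, is one open chain. It holds two double bonds, C5-C4 and C6-C2, joined through the single bond C4-C6. C5 is a bare methylene end. C4 carries a methoxy group, attached through its oxygen. C6 carries one hydrogen. C2 carries one hydrogen and the tether, three methylene groups in a row, which runs from C2 to C7. C8-C7 is a further double bond, with one hydrogen on each carbon. C8 also carries the trifluoromethyl group. Both C6-C2 and C8-C7 are drawn trans: the chain leaves each of these double bonds on opposite sides.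

Now compare the two sides of the drawing, bond by bond. Two bonds form. C5-C8 forms between the methylene end and the carbon with the trifluoromethyl group. C2-C7 forms between the two carbons that hold the ends of the tether. Three bonds lose their double character: C5-C4 drops to a single bond, C6-C2 drops to a single bond, and C8-C7 drops to a single bond. C4-C6 rises to a double bond.

The product, `CO[C:4]1=[CH:6][C@@H:2]2CCC[C@@H:7]2[C@@H:8](C(F)(F)F)[CH2:5]1`, has two new rings that share C2-C7: a six-membered ring of C4, C6, C2, C7, C8 and C5, and a five-membered ring of C2, C7 and the three tether carbons. The methoxy group now stands on the ring double bond, and C2, C7 and C8 are stereocentres, configured as drawn.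

In this class one molecule passes through the saddle point; level, geometries and harmonic frequencies: B3LYP-D3(BJ)/def2-SVP, gas phase; both barriers count from the reactant at its lowest located minimum.

The energy that vibrations keep at absolute zero, the zero-point energy, differs between starting point and saddle point: that difference is added.

23.1 kcal/mol in electronic energy, 23.6 kcal/mol with zero-point energy: a correction of +0.5 kcal/mol.

338 reactions counted for the class: a median correction of +0.8 kcal/mol, four in five between +0.4 kcal/mol and +1.1 kcal/mol.

What to try on a further reaction of the class: add 0.8 kcal/mol, allow a margin of 0.4 kcal/mol; at least four cases in five stayed inside that.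

This reaction's own sum, 23.9 kcal/mol, misses the computed 23.6 kcal/mol by 0.3 kcal/mol: inside the margin.

How often such an estimate holds was counted on some computed cases of the class; for further cases it may hold less often.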